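`O=[C:9]1[CH2:7][C@H:4](c2ccc(Br)cc2)[O:1]1`

On the reacting carbons, C4 carries a para-bromophenyl group and one hydrogen, C7 is a methylene, and C9 carries the carbonyl oxygen, as the reaction shows: `O=[C:9]1[CH2:7][C@H:4](c2ccc(Br)cc2)[O:1]1>>O=[C:9]=[O:1].Brc1ccc([CH:4]=[CH2:7])cc1`. As drawn, from left to right, this step is a loss of carbon dioxide from a beta-lactone ([2+2] cycloreversion to an alkene). On the left stands one molecule, `O=[C:9]1[CH2:7][C@H:4](c2ccc(Br)cc2)[O:1]1`, a four-membered ring of three carbons and one oxygen. Going round that ring, O1 is joined to C9, C9 to C7, C7 to C4 and C4 back to O1. C4 is the one stereocentre drawn in it, with its configuration written into the structure. On the right stand two separate molecules: carbon dioxide, `O=[C:9]=[O:1]`, and para-bromostyrene, `[CH2:7]=[CH:4]c1ccc(Br)cc1`. Two ring bonds break, C7-C9 and C4-O1. Each product takes two of the four ring atoms: C9 and O1 end up in the carbon dioxide, C4 and C7 in the styrene. The stereocentre at C4 is gone on the product side. O1-C9 rises to a double bond, and the carbon dioxide is C9 with its two oxygens, O1 and the old carbonyl oxygen. C7-C4 rises to a double bond, the vinyl group of the styrene, with C7 as its methylene end and C4 as the carbon attached to the benzene ring. A reaction energy here is the product side's energy less the reactant side's, taken between the separate, relaxed molecules of the two sides; in this class one molecule becomes two; geometries, harmonic frequencies and energies are all computed at B3LYP-D3(BJ)/def2-SVP in the gas phase. The electronic reaction energy of this step, -11.7 kcal/mol, becomes -14.5 kcal/mol with zero-point energy: the correction amounts to -2.8 kcal/mol. Every vibration keeps some energy even at absolute zero, its zero-point energy; one molecule ends as two, so some vibrations have turned into free motion, and the product side holds less zero-point energy. Whatever the class, over 8,144 computed steps in which one molecule becomes two, the largest with 24 non-hydrogen atoms, the median of the corrections is -3.8 kcal/mol and four in five fall between -5.0 kcal/mol and -2.4 kcal/mol; where no class is known, take 3.8 kcal/mol off the electronic reaction energy and keep a margin of 1.4 kcal/mol. In this one class 172 steps are counted: median correction -2.6 kcal/mol, four fifths of them between -3.2 kcal/mol and -2.3 kcal/mol; this step's own correction lies inside that range. The finer rule puts the reaction energy with zero-point energy of a further step of the class at its electronic reaction energy less 2.6 kcal/mol, margin 0.6 kcal/mol, that range's farthest reach from its median; a margin here is on the correction alone, not on the reaction energy's own accuracy. The coarser rule, worked on this step, gives -15.5 kcal/mol where the calculation has -14.5 kcal/mol: 1.0 kcal/mol apart, inside the coarser rule's margin of 1.4 kcal/mol. The class's rule on this step: -11.7 kcal/mol less 2.6 kcal/mol gives -14.3 kcal/mol, 0.2 kcal/mol from the computed -14.5 kcal/mol, inside the class's margin of 0.6 kcal/mol; of the two the class's rule lands nearer.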